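`C[Si](C)(C)O[C:2]1=[CH:5][CH2:1]C[CH2:7]1`

Note to self: read the drawing first, energies later. A trimethylsiloxy group sits through its oxygen on C2, and C2 carries the ring double bond to C5. C5 is joined to C1, which carries H1. On the other side of C2 stands C7, which carries H7. One unlabelled methylene links C1 and C7, so the ring has five atoms. The two carbons that lose hydrogen are therefore separated by that methylene on one side and by C5 and C2 on the other. The oxygen stays on C2 and the silicon group stays as it is.

The reaction as drawn: `C[Si](C)(C)O[C:2]1=[CH:5][CH2:1]C[CH2:7]1>>C[Si](C)(C)O[C:2]1=[CH:7]C[CH:1]=[CH:5]1.[H][H]`.

The step drawn here, read from left to right, is a loss of dihydrogen from a five-membered ring (a 1,4-elimination across the ring).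

Reading across the arrow: H1-C1 breaks, C7-H7 breaks, and H1-H7 forms and leaves as dihydrogen. In the ring, C1-C5 rises to a double bond, C2-C7 rises to a double bond, and C5-C2 drops to a single bond. The ring keeps all five atoms and now holds two double bonds, linked through C5-C2.

Now the forecaster's reasoning, from the structures alone. The forecaster pictured both hydrogens leaving through a single cyclic transition state and expected no intermediate. It concluded that the whole path should run as one continuous stage. The forecaster reasoned that the step should be strongly uphill because two strong carbon-hydrogen bonds would be traded for one hydrogen-hydrogen bond, one new pi bond and some conjugation. It thought the siloxy group should help somewhat because it mistakenly took the oxygen to be conjugated with both double bonds of the new diene, where the oxygen is in fact directly conjugated only with C2-C7. The forecaster reasoned that the small ring would hold the two hydrogens fairly close, yet that the carbon-hydrogen bonds would have to stretch very far before any bonding between the hydrogens paid back. From this balance it expected a definite figure for the barrier. The forecaster judged that the transition state would be late because an uphill step should need a structure close to the product side. Bond breaking was expected to lead bond forming. The forecaster reasoned that the oxygen-bearing carbon would loosen C7-H7 and that C7-H7 would therefore change before H1-H7.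

Now the path itself, from the reactant end. The level is B3LYP-D3(BJ)/def2-SVP in the gas phase and the energies are given in electronic energy, unless something else is named; a barrier is counted from the minimum at the reactant end of the path. By bond order is meant the Wiberg bond order in the IAO basis, by charge the IAO charge.

Three bonds are worth following all the way, the two that tie the hydrogens to the ring and the one between the hydrogens themselves. A first look at them: at 24% of the stretch of the path in which the bonds change the electronic energy at B3LYP-D3(BJ)/def2-SVP in the gas phase is 53.1 kcal/mol above the minimum at the reactant end of the path, with H1-H7 at 1.24 Å (bond order 0.20), H1-C1 at 1.41 Å (0.67), C7-H7 at 1.39 Å (0.67).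

Where does the transition state lie? The transition state comes at 41% of the stretch of the path in which the bonds change. What do the same three bonds look like at that saddle point? At 41% of the stretch of the path in which the bonds change the electronic energy at B3LYP-D3(BJ)/def2-SVP in the gas phase is 60.8 kcal/mol above the minimum at the reactant end of the path, with H1-H7 at 1.00 Å (bond order 0.48), H1-C1 at 1.58 Å (0.40), C7-H7 at 1.56 Å (0.40).

The climb to that point comes out as a barrier in electronic energy above the minimum at the reactant end of the path at B3LYP-D3(BJ)/def2-SVP in the gas phase that comes to 60.8 kcal/mol. Beside it stands a barrier in electronic energy above the minimum at the reactant end of the path at ωB97M-V/def2-TZVP//B3LYP-D3(BJ)/def2-SVP in the gas phase that comes to 64.8 kcal/mol. On the height: the blind forecast of 58.0 kcal/mol for the barrier in electronic energy above the minimum at the reactant end of the path at B3LYP-D3(BJ)/def2-SVP in the gas phase was 2.8 kcal/mol too low. The blind forecast that the transition state would be late does not hold: judged by how far the bond changes have come, the transition state is central.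

How do the two bonds to carbon compare at the saddle point? At the transition state, H1-C1 and C7-H7 are about equally far along.

Do the bonds change one after the other, then? Take the midpoint of each change in turn, the two bonds to carbon to begin with. H1-C1 is half changed at 36% of the stretch of the path in which the bonds change, and C7-H7 is half changed at 37% of that stretch. Along the path H1-C1 and C7-H7 change together. For the bond between the two hydrogens, H1-H7 is half changed at 42% of the stretch of the path in which the bonds change. As for the sequence, the blind forecast that C7-H7 would change before H1-H7 along the path does not hold: along the path C7-H7 and H1-H7 change together. The forecast that the path would run in one stage holds: along the path the bonds change in one stage.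

Beyond the saddle point, keep watching the same three bonds: at 49% of the stretch of the path in which the bonds change the electronic energy at B3LYP-D3(BJ)/def2-SVP in the gas phase is 59.6 kcal/mol above the minimum at the reactant end of the path, with H1-H7 at 0.91 Å (bond order 0.62), H1-C1 at 1.67 Å (0.28), C7-H7 at 1.66 Å (0.28).

The point at 49% of that stretch is not the path's end: its energy stands 29.1 kcal/mol above the minimum at the product end of the path. The drawn step as a whole carries a 30.5 kcal/mol reaction energy in electronic energy between the minima at the two ends of the path at B3LYP-D3(BJ)/def2-SVP in the gas phase.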